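At the reactant end of the path stand two molecules, and the reaction as drawn runs `Fc1ccc([C:1]#[N+:2][CH2-:7])cc1.c1cc(C[C:8]#[CH:3])co1>>Fc1ccc([C:1]2=[N:2][CH2:7][CH:3]=[C:8]2Cc2ccoc2)cc1`. As drawn, from left to right, this step is a 1,3-dipolar cycloaddition of a nitrile ylide to an alkyne. The molecule `Fc1ccc([C:1]#[N+:2][CH2-:7])cc1` holds a chain of three atoms: C1 bears the fluorophenyl ring and is triple-bonded to N2, which carries the formal positive charge, and C7 is a methylene end with the formal negative charge. The fluorine atom and C1 stand at opposite ends of the benzene ring. The second molecule, `c1cc(C[C:8]#[CH:3])co1`, is a terminal alkyne: C8 and C3 are joined by the triple bond, C3 carries one hydrogen, and C8 carries a methylene group linked to a furan ring. As drawn, two bonds form, C1-C8 and C7-C3, and both C8-C3 and C1-N2, triple on the left, are drawn double on the right. C1 and C7 both stand on N2, and C8 and C3 are neighbours, so a ring closes. The product `Fc1ccc([C:1]2=[N:2][CH2:7][CH:3]=[C:8]2Cc2ccoc2)cc1` holds a five-membered ring with one nitrogen atom. In that ring C1 keeps the fluorophenyl ring, C8 keeps the methylene group with the furan ring, and C3 keeps its hydrogen. C7 remains a methylene group, now joined to N2 and C3. Both outer rings are drawn alike on the two sides of the reaction.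

For the energies, barriers are counted from the complex of the two partners; unless something else is named they are given in electronic energy, in the gas phase, at B3LYP-D3(BJ)/def2-SVP. For the bonds, the bond orders are of Wiberg's kind, in the IAO basis. The atoms to watch are C1 with C8 and C7 with C3. The point at 1% of the stretch of the path in which the bonds change has an electronic energy at B3LYP-D3(BJ)/def2-SVP in the gas phase of 9.1 kcal/mol above the complex of the two partners, with 2.69 Å for C1-C8 (bond order 0.06), 2.84 Å for C7-C3 (0.06).

Where along the stretch does the transition state lie? The transition state comes at 28% of the stretch of the path in which the bonds change. How high is it? The saddle point carries a barrier above the complex of the two partners, in electronic energy at B3LYP-D3(BJ)/def2-SVP in the gas phase that comes to 13.0 kcal/mol. Beside it stands a barrier above the complex of the two partners, in electronic energy at ωB97M-V/def2-TZVP//B3LYP-D3(BJ)/def2-SVP in the gas phase that comes to 14.5 kcal/mol. How far have C1-C8 and C7-C3 come at the transition state? At the transition state the two forming bonds stand, on average, at 20% of their change in bond order; under 40% counts as early and over 60% as late, so it is early; the per cent of the stretch measures something else, the place on the way.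

Do the two new bonds change together or one after the other? Along the path C7-C3 and C1-C8 change together. The path runs in one stage. At what place on the stretch has each of them reached the middle of its change? C7-C3 has made half of its change by 48% of the stretch of the path in which the bonds change, and C1-C8 has made half of its change by 53% of that stretch.

The same pairs, C1 with C8 and C7 with C3, are the ones to read next. The point at 73% of the stretch of the path in which the bonds change has an electronic energy at B3LYP-D3(BJ)/def2-SVP in the gas phase of 28.4 kcal/mol below the complex of the two partners, with 1.92 Å for C1-C8 (bond order 0.78), 1.88 Å for C7-C3 (0.84). At 73% of that stretch the path is not yet at its end: the energy there lies 54.4 kcal/mol above the minimum at the product end of the path. The calculation gives a -82.8 kcal/mol reaction energy between the minima at the two ends of the path, in electronic energy at B3LYP-D3(BJ)/def2-SVP in the gas phase.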